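Which bonds have to be made and broken in `Clc1cccc(S[C:5]([O:3][CH2:4][CH:8]=[CH2:1])=[S:7])c1>>Clc1cccc(S[C:5](=[O:3])[S:7][CH2:1][CH:8]=[CH2:4])c1`, and what does the step come to between its two sides?

One bond has to be made, S7-C1, and one has to be broken, O3-C4. As drawn, from left to right, this step is a [3,3] rearrangement of an O-allylic thiono compound to the S-allylic thiolo compound, drawn as one step. Let us take the molecules one at a time. The molecule on the left is a dithiocarbonate with an allyl group on oxygen: O3 holds that group through its methylene carbon C4, C8 is the middle carbon with one hydrogen, and C1 is the terminal methylene. S7 stands on C5 as a thione sulfur with nothing else attached. The molecule on the right is an isomeric dithiocarbonate with the allyl group on sulfur: S7 holds it through C1, and C4 is now the terminal methylene. O3 stands on C5 as a carbonyl oxygen with nothing else attached. On the left, S7, C5, O3, C4, C8 and C1 make an open chain of six atoms, with S7 and C1 at its ends. Along this chain C5-O3 rises to a double bond and S7-C5 drops to a single bond. In the allyl part, C4-C8 rises to a double bond and C8-C1 drops to a single bond. C5 also bears a further sulfur, and that sulfur carries a phenyl ring with a chlorine meta to it.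

Both reaction energies are taken between the reactant and the product, each at its lowest located minimum, the reactant side's energy being taken off the product side's; everything here is at B3LYP-D3(BJ)/def2-SVP in the gas phase, the geometries and harmonic frequencies too; the class is one in which one molecule becomes another; free energies are for ideal gases at 298.15 K, each species at 1 atm. This step has an electronic reaction energy of -12.3 kcal/mol; in free energy it stands at -13.4 kcal/mol: a correction of -1.1 kcal/mol. The entropy term alone comes to -0.6 kcal/mol: as many molecules leave as entered, and what changes is mostly vibration; beside the entropy term stands -0.5 kcal/mol of zero-point energy and thermal enthalpy. Over 14,077 computed steps of every class in which one molecule becomes another (up to 26 non-hydrogen atoms), the median of the corrections is 0.0 kcal/mol and four in five fall between -1.7 kcal/mol and +2.8 kcal/mol; for any such step of a class not counted here the electronic reaction energy stands as the estimate; margin 2.8 kcal/mol. Among 344 counted steps of this class the median correction is -1.0 kcal/mol; -1.8 kcal/mol to -0.2 kcal/mol holds four in five; this step's own correction lies inside that range. On a further step of the class the estimate of the reaction energy in free energy is its electronic reaction energy less 1.0 kcal/mol, give or take 0.8 kcal/mol, that range's farthest reach from its median; such a margin covers the correction alone and says nothing of how accurate either reaction energy is. Here the rule by the count of molecules leaves -12.3 kcal/mol as it stands, and the calculation gives -13.4 kcal/mol: a gap of 1.1 kcal/mol, inside that rule's margin of 2.8 kcal/mol. With the class's median instead, -12.3 kcal/mol less 1.0 kcal/mol makes -13.3 kcal/mol, 0.1 kcal/mol away from the computed -13.4 kcal/mol, inside the class's margin of 0.8 kcal/mol; on this step the class's rule is the closer of the two.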